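Let us read the groups off the board first, in `O=c1o[cH:2][c:9](Cl)[cH:6][cH:1]1.CC(=O)[C:5]#[CH:8]>>CC(=O)[C:5]1=[CH:8][C@H:1]2C(=O)O[C@@H:2]1[C:9](Cl)=[CH:6]2`. In the six-membered ring, C2 carries the ring oxygen and sits next to C9, which bears the chlorine. C1 sits next to the ring's carbonyl carbon, and C6 links C1 to C9. On the alkyne, C5 bears the acetyl group and C8 bears a hydrogen. As drawn, from left to right, this step is a Diels-Alder reaction of a 2-pyrone with an alkyne. Two new bonds form, C1-C8 and C2-C5.

What would we say from these drawings alone? One would expect a single transition state and no intermediate, with the path running in one stage. The forecaster expected C1-C8 to change before C2-C5 because the acetyl group on C5 and the chlorine on C9 should hold the second bond back. The forecaster reasoned that the barrier should reflect a ring that would give up some stabilisation on reacting and an alkyne that would be a modest partner. It expected long forming bonds and little product character at the transition state, so it judged the geometry early.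

Now we walk the path, and two conventions go on the board. The bond orders are of Wiberg's kind, in the IAO basis. Unless something else is named, an energy here is an electronic energy at B3LYP-D3(BJ)/def2-SVP in the gas phase, and a barrier is counted from the complex of the two partners.

We mark the atoms C1, C8, C2 and C5 on the path, and 1% into the stretch of the path in which the bonds change, the electronic energy at B3LYP-D3(BJ)/def2-SVP in the gas phase stands at 11.8 kcal/mol above the complex of the two partners; C1-C8 is 2.60 Å long (bond order 0.06), C2-C5 is 2.71 Å long (0.04).

Where does the transition state lie? The transition state comes at 40% of the stretch of the path in which the bonds change. The blind forecast that the transition state would be early holds: the two forming bonds have made 33% of their change in bond order at the transition state, on average: by that measure (under 40% early, over 60% late) it is early; where it lies on the way, in per cent of the stretch, is another measure.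

How high is that saddle? In the calculation the climb comes to a barrier of 25.1 kcal/mol in electronic energy above the complex of the two partners at ωB97M-V/def2-TZVP//B3LYP-D3(BJ)/def2-SVP in the gas phase. The path itself carries a barrier of 23.3 kcal/mol in electronic energy above the complex of the two partners at B3LYP-D3(BJ)/def2-SVP in the gas phase. The blind forecast of 22.0 kcal/mol for the barrier in electronic energy above the complex of the two partners at B3LYP-D3(BJ)/def2-SVP in the gas phase came out 1.3 kcal/mol too low, which counts as a hit.

Do the bonds change together or one after the other? C1-C8 reaches half of its change at 49% of the stretch of the path in which the bonds change; C2-C5 reaches half of its change at 55% of that stretch. The blind forecast that C1-C8 would change before C2-C5 along the path has the numbers leaning in its favour: they put C1-C8 ahead, though not by enough on every measure for a firm call. As for the shape of the path, the forecast that the path would run in one stage holds: along the path the bonds change in one stage.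

On the other side of the saddle we watch C1-C8 and C2-C5 once more, and 96% into the stretch of the path in which the bonds change, the electronic energy at B3LYP-D3(BJ)/def2-SVP in the gas phase stands at 19.2 kcal/mol below the complex of the two partners; C1-C8 is 1.59 Å long (bond order 0.94), C2-C5 is 1.60 Å long (0.91). The point at 96% of that stretch is not the path's end: its energy stands 15.3 kcal/mol above the minimum at the product end of the path. The calculation gives a -34.5 kcal/mol reaction energy in electronic energy between the minima at the two ends of the path at B3LYP-D3(BJ)/def2-SVP in the gas phase.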